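The problem is the rearrangement `C[C:5](=[O:8])/[C:2](N)=[C:4](/N)C[CH3:3]>>C/[C:5]([OH:8])=[C:2](\N)[C:4]1(N)C[CH2:3]1`, in which one molecule gives one molecule. What barrier does the calculation give, and what are the distances C4-C3, O8-H3 and C3-H3 at the transition state? On the convention: energies are given in electronic energy at B3LYP-D3/TZVP in the gas phase, unless something else is named, and a barrier is counted from the reactant as the data set optimised it on its own. The energies are the RGD1 data set's own, at B3LYP-D3/TZVP; the set assigned the saddle point to this reaction with a trained classifier and reports no path followed from it at a DFT level; bond orders and charges are ours, at B3LYP-D3(BJ)/def2-SVP on the data set's geometries.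

The solution begins with the drawn structures. In the reactant `[CH3:3]C/[C:4](N)=[C:2](/N)[C:5](C)=[O:8]`, C5 is the carbon of an acetyl group and carries the double bond to O8. C5 is bonded to C2, and C2 is joined by a double bond to C4. Both C2 and C4 bear an amino group. C4 also carries an ethyl group, whose terminal methyl carbon is C3, and H3 is one of the hydrogens on C3. In the product `C/[C:5]([OH:8])=[C:2](\N)[C:4]1(N)C[CH2:3]1`, the former H3 sits on O8, and C3 is bonded to C4, so a cyclopropane ring made of C4, the unlabelled methylene carbon and C3 has appeared. Three bonds are therefore made or unmade as drawn: C4-C3 forms, O8-H3 forms, C3-H3 breaks. Three further bonds change as drawn. C5-O8 drops to a single bond, C2-C5 rises to a double bond, and C4-C2 drops to a single bond. The reacting atoms C3, H3, O8, C5, C2 and C4 make a ring of six atoms at the transition state.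

The questions for a solver are how high the barrier stands and how far each bond has changed at the saddle point. The forecaster reasoned that a strong and nonpolar bond from carbon to hydrogen would have to be given up while a cyclopropane ring is built. It reasoned that the conjugation of the amino-substituted double bond with the carbonyl group would be exchanged for a weaker one in the enol. The forecaster thought that the two amino groups would help somewhat. The forecaster concluded that the product should lie above the reactant, and that the barrier should therefore be large. It expected a saddle point late in the hydrogen transfer and moderately advanced in ring closure. The forecaster judged that a closing cyclopropane ring would keep considerable separation between its carbons at the saddle.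

For the energy difference of the two sides, the calculation gives a reaction energy in electronic energy at B3LYP-D3/TZVP in the gas phase (between the molecules of the two sides, each as the data set optimised it on its own) that comes to 36.8 kcal/mol. For the forward step it gives a 58.2 kcal/mol barrier in electronic energy at B3LYP-D3/TZVP in the gas phase (above the reactant as the data set optimised it on its own). On the barrier: the blind forecast of 62.0 kcal/mol for the barrier in electronic energy at B3LYP-D3/TZVP in the gas phase (above the reactant as the data set optimised it on its own) came out 3.8 kcal/mol too high. For the way back, the calculation gives a reverse barrier of 21.4 kcal/mol in electronic energy at B3LYP-D3/TZVP in the gas phase (above the product as the data set optimised it on its own).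

Next comes the geometry, for which the calculation gives 2.06 Å for C4-C3 and 1.01 Å for O8-H3 and 1.81 Å for C3-H3 at the transition state. On the ring-closing bond: the forecast of 2.15 Å for C4-C3 came out 0.09 Å too long, which counts as a hit. On the bond from carbon to hydrogen: the forecast of 1.40 Å for C3-H3 came out 0.41 Å too short.

The remaining question is how far each bond has changed, and here by bond order is meant the Wiberg bond order in the IAO basis, by charge the IAO charge, at B3LYP-D3(BJ)/def2-SVP on the data set's geometries. On the hydrogen transfer: C3-H3 has made 84% of its change in bond order at the transition state, and O8-H3 has made 81% of its change in bond order. On the ring closure: C4-C3 has made 47% of its change in bond order. On the two forming bonds: O8-H3 is further along than C4-C3 at the transition state. On the position of the saddle point: this is a late transition state.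

Answer: a barrier of 58.2 kcal/mol in electronic energy at B3LYP-D3/TZVP in the gas phase (above the reactant as the data set optimised it on its own); C4-C3 at 2.06 Å and O8-H3 at 1.01 Å and C3-H3 at 1.81 Å at the transition state.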